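Bonds to make and break, read off `C1CC1/[CH:2]=[CH:3]\[CH2:8][O:1][CH:7]=[CH2:6]>>C1CC1[C@@H:2]([CH2:6][CH:7]=[O:1])[CH:3]=[CH2:8]`: C6-C2 forms and O1-C8 breaks. Those are the only two bonds that appear or vanish outright, and four other bonds change order.

Trace the reactant atom by atom. C6 is the methylene end of a vinyl group, double-bonded to C7. C7 is bonded to O1, so the ether oxygen has a vinyl group on one side. On the other side O1 is bonded to C8, a methylene carbon. C8 is bonded to C3, C3 is double-bonded to C2, and C2 carries the cyclopropyl group. The double bond between C3 and C2 is drawn cis, with C8 and the cyclopropyl group on the same side. So the reacting atoms make an open chain, C6, C7, O1, C8, C3, C2, and its two ends are the carbons that get joined.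

Now the double bonds. C6-C7 drops to a single bond and C7-O1 rises to a double bond, so C7 ends up as an aldehyde carbon with O1 as its carbonyl oxygen. At the other end of the chain, C3-C2 drops to a single bond and C8-C3 rises to a double bond, so C8 ends up as the methylene end of a fresh vinyl group on C2.

Now look at C2 in the product. It carries one hydrogen, the cyclopropyl group, the vinyl carbon C3 and C6, and C6 leads on to the aldehyde through C7. Those are four different groups, so C2 is a stereocentre, drawn as one configuration. The cyclopropane stays as drawn, a three-membered ring on C2, and none of its bonds is on my list.

At the saddle point the reacting atoms form a ring of six atoms, in a boat shape. How high does that saddle point stand?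

Energies are electronic, at B3LYP-D3(BJ)/def2-SVP; the barrier is counted from the minimum at the reactant end of the path; each number in a solvent rests on single points at the gas-phase geometries and is set against the gas phase; 0.5 kcal/mol or less counts as about the same. The calculation finds a barrier of 32.4 kcal/mol in the gas phase for this step. Acetonitrile lowers the barrier by 1.8 kcal/mol in the conductor-like model and lowers it by 1.3 kcal/mol in SMD. Toluene lowers the barrier by 1.0 kcal/mol in the conductor-like model and lowers it by 0.8 kcal/mol in SMD. In the conductor-like model the barrier comes out 0.8 kcal/mol lower in acetonitrile than in toluene. By charge is meant the IAO charge. The labelled atoms are C6, C7, O1, C8, C3 and C2 of the drawn chain, and at them C6-C2 forms, O1-C8 breaks, C7-O1 and C8-C3 rise to double bonds, and C6-C7 and C3-C2 drop to single bonds. The labelled atoms bear 0.17 e more charge, whatever its sign, at the transition state than at the reactant end of the path. Take 100 steps computed alike whose labelled atoms bear over 0.10 e more charge, signs aside, at the transition state: acetonitrile in the conductor-like model lowers the barrier in 64 of them, leaves it about the same in 20 and raises it in 16; this step is among the 64 with the lower barrier; in SMD acetonitrile lowers this step's barrier.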